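The forecaster thought first of charge on seeing two neutral molecules side by side. The reaction as drawn is `C1CC[N:8](CCC2CCCCC2)[C@@H]1C(=O)NCc1cc(ccc1)Cl.Fc1ccc(cc1)[CH2:6][Br:7]>>O=C(NCc1cccc(Cl)c1)[C@@H]1CCC[N@@+:8]1(CCC1CCCCC1)[CH2:6]c1ccc(F)cc1.[Br-:7]`. As drawn, the step is a substitution of halide by a tertiary amine. In the substrate, N8 is the ring nitrogen, bonded to three carbons, and it carries the cyclohexylethyl chain. The neighbouring ring carbon bears the amide group. In the fluorobenzyl bromide, C6 is the methylene carbon between the ring and Br7. N8-C6 forms and C6-Br7 breaks. The products are a cation with a positive N8 and a bromide anion.

The forecaster reasoned that making two ions from neutral partners would be costly. It thought that only the attraction between the ions and contacts inside the molecule should offset that cost. The forecaster expected the benzylic position to help, since the aromatic ring should spread charge at C6. It judged that the weak carbon-bromine bond and a good leaving group would also ease the barrier. The branching around N8 was thought to cost something and to keep the forming bond long. The forecaster reasoned that the amide nitrogen-hydrogen group would be the most important feature. That hydrogen should reach toward the departing bromine and ease its growing negative charge. The forecaster expected this contact to take something off the barrier, but part of it might be present before the reaction. At the transition state the carbon-bromine bond should be well stretched beyond its normal length. The forming bond should stay noticeably longer than a finished ammonium bond.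

Now the calculation. OrbMol v2 (a neural network potential) produced both energies and geometries. Throughout, the scale is gas-phase electronic energy, from the complex of the two partners, unless said otherwise. How high is the climb for these two partners? The calculation comes out at a barrier of 24.5 kcal/mol. The blind guess of 19.0 kcal/mol for the barrier lies 5.5 kcal/mol under the calculated value. The path was followed from a single initial conformer.

Wiberg bond orders and charges are from GFN2-xTB. The two changing bonds show a bond order of 0.35 for N8-C6 at the saddle point, beside a bond order of 0.44 for C6-Br7. The breaking bond shows C6-Br7 of length 1.96 Å at the reactant end of the path. Next to that stands C6-Br7 measuring 2.58 Å at the transition state. The forecast of 2.50 Å for C6-Br7 is 0.08 Å shorter than the calculated value. The forming bond shows N8-C6 measuring 1.52 Å at the product end of the path, and the calculation sets beside it N8-C6 measuring 2.01 Å at the transition state. The guess of 2.10 Å for N8-C6 is 0.09 Å longer than the calculated value. The potential approximates ωB97M-V/def2-TZVPD.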